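The structures as drawn: `c1cccc(c1)COc1ccc(/C=C2\C(N(C(=O)S2)CN2CCN(CC2)C[C:1]#[CH:7])=O)cc1.Fc1ccc(C[N:8]=[N+:4]=[N-:3])cc1>>c1(F)ccc(C[n:8]2[n:4][n:3][cH:7][c:1]2CN2CCN(CC2)CN2C(=O)S/C(=C/c3ccc(OCc4ccccc4)cc3)C2=O)cc1`.

In the substrate, C7 is the terminal alkyne carbon and bears one hydrogen. C1, its neighbour, bears a methylene group, and that methylene joins the alkyne to a nitrogen of a six-membered ring holding two nitrogens. In the fluorobenzyl azide, N8 bears the benzylic methylene of the fluorobenzyl group, N4 is the central nitrogen with a formal positive charge, and N3 is the terminal nitrogen with a formal negative charge.

Read left to right, the step is a cycloaddition of an azide to a terminal alkyne that gives the 1,5-triazole.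

Which bonds have to form? C7-N3 forms and C1-N8 forms, and a ring closes through C1, C7, N3, N4 and N8. In the drawing nothing breaks. C7-C1 is a triple bond in the substrate and a ring bond in the product; N8-N4 and N4-N3 are double bonds in the azide and ring bonds in the product.

Two terms are needed for what comes: charges and Wiberg bond orders were computed with GFN2-xTB. OrbMol v2 (a neural network potential) gave both geometries and energies. The potential approximates ωB97M-V/def2-TZVPD. Geometries and energies both include a correction from a small network taught on similar steps at the potential's target DFT level.

C7 carries a hydrogen and C1 carries a methylene group. Do the two new bonds have equal lengths at the transition state, or does one stand shorter? In the calculation, C7-N3 at the saddle, 2.10 Å, is shorter than C1-N8, 2.18 Å. The optimised product has C7-N3 of length 1.35 Å in the path's last minimum and C1-N8 at 1.35 Å at the path's product end.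

How much of each bond has changed at the saddle point? For the new bonds the computation finds C7-N3 with a bond order of 0.30 at the transition state and C1-N8 with a bond order of 0.24. Beside them stand C7-C1 with a bond order of 2.57, N8-N4 with a bond order of 1.46 and N4-N3 with a bond order of 2.06.

Which partner gives electrons? The substrate has given up electron density at the saddle point, and the fluorobenzyl azide has taken up electron density at the transition state.

How high is the barrier, and what is the energy of the whole step? For the energies, the measure is gas-phase electronic energy, from the partners' complex. The climb comes out as a 24.2 kcal/mol barrier. For the whole step, the computation returns a -70.1 kcal/mol reaction energy, from one end of the path to the other. The start is one located arrangement of the partners, in one conformer, which need not be the lowest.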